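`C[C:5](C#N)=[N+:9]=[N-:4].Cl[C:2]#[CH:1]>>C[C@:5]1(C#N)[N:9]=[N:4][CH:1]=[C:2]1Cl`

`C[C:5](C#N)=[N+:9]=[N-:4].N#C[C:2]#[CH:1]>>C[C@:5]1(C#N)[N:9]=[N:4][CH:1]=[C:2]1C#N`

Each of the two reactions drawn here, read from left to right, is a 1,3-dipolar cycloaddition of a diazo compound to an alkyne.

Same in both: the diazo compound. C5 carries a methyl group and a cyano group and is double-bonded to N9, which is double-bonded to the terminal N4, with a formal plus on N9 and a formal minus on N4. The other molecule is a terminal alkyne: C1 carries the hydrogen and is triple-bonded to C2. The bond changes are shared too. Two bonds form, C5-C2 and N4-C1, and no bond breaks as drawn. C5-N9 drops to a single bond, and C2-C1 is a double bond in the product.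

Now the one change. In the chloro member C2 carries a chlorine atom; in the cyano member C2 carries a cyano group, attached through its carbon. Either way the varied group sits directly on an atom that gains a bond, and it stays there in the product. Note to self: the cyano group on C5 belongs to the diazo compound in both members and is a separate group.

Products: a five-membered ring of C5, N9, N4, C1 and C2, with N9 and N4 double-bonded to each other. C5 is now a ring carbon bearing the methyl and cyano groups, and C1 keeps its hydrogen.

Every barrier below is an electronic energy at B3LYP-D3(BJ)/def2-SVP; one set of geometries, from the gas phase, serves both media; which barrier is the lower is said only for gaps over 1.0 kcal/mol; a barrier means, for both members, the height above the separated molecules.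

In the gas phase, the chloro member has a barrier of 13.0 kcal/mol and the cyano member one of 11.8 kcal/mol, a gap of 1.2 kcal/mol with the cyano member as the lower.

In a conductor-like polarizable continuum model of toluene the calculation gives 14.1 kcal/mol for the chloro member and 12.6 kcal/mol for the cyano member: the cyano member has the lower barrier, by 1.5 kcal/mol.

Set against the gas phase, the conductor-like model of toluene moves the chloro member's barrier by +1.1 kcal/mol and the cyano member's by +0.8 kcal/mol: the gap (the cyano member's barrier less the chloro member's) goes from -1.2 kcal/mol to -1.5 kcal/mol and so moves by 0.3 kcal/mol.

For the 326 pairs counted in this class, which 312 reactions make up, barriers move by 0.9 kcal/mol in the median, gaps by 0.3 kcal/mol, each taken without its sign; in eight of ten pairs the gap moves by 0.7 kcal/mol at most; among the 225 pairs with a called gap in the gas phase the order is the same in the conductor-like model of toluene for 211, the other way round for none and too close to call for 14; this pair is one of those counted.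

As for a further pair of this class, carry the gap over from the gas phase to the conductor-like model of toluene unchanged and allow 0.7 kcal/mol, which covers eight cases of ten; a single barrier is another matter: its median move, 0.9 kcal/mol, is at least twice the gap's, 0.3 kcal/mol; these numbers leave aside how near the continuum model comes to the truth.

This pair's gap moves by 0.3 kcal/mol, within the allowance of 0.7 kcal/mol; the order of the two holds, with the cyano member the lower in the gas phase as in the conductor-like model of toluene.

How often such an estimate holds was counted on some computed cases of the class; for further cases it may hold less often.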